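How high is the barrier of this step? Before any energy, turn to the drawing.

`[CuH:5]<-1(<-[C:2]2N(C=CN2c2c(cc(cc2C)C)C)c2c(cc(cc2C)C)C)<-[CH2:3]=[CH:1]1CNC(C1(N(C2CC2)C(c2cnccc2)=O)CCCCC1)=O>>[Cu:5](<-[C:2]1N(C=CN1c1c(C)cc(cc1C)C)c1c(C)cc(C)cc1C)[C@H:1]([CH3:3])CNC(=O)C1(N(C2CC2)C(c2cccnc2)=O)CCCCC1`

The change drawn is an insertion of an alkene into a copper-hydrogen bond that leaves copper on the inner carbon. What sits on the metal? In the starting complex Cu5 bears a dimesityl imidazolylidene carbene. C2 is the carbon that Cu5 holds, with a ring nitrogen on either side of it, and each nitrogen carries a mesityl group. Cu5 also carries H5 and the alkene C1-C3. C3 is the terminal carbon of that alkene, and C1 carries the rest of the substrate: amide groups, a cyclohexane ring, a cyclopropyl group and an aromatic ring containing nitrogen. An arrow shows a ligand atom that lends electrons to the metal, and arrows from neighbouring carbons stand for one side-on hold.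

Both geometries and energies are those of a neural network potential, OrbMol v2; OrbMol v2 was fitted to ωB97M-V/def2-TZVPD, and a small network taught at that level on like steps corrected energies and geometries alike. Which atoms move? In the drawing C3-H5 forms while Cu5-H5 and Cu5-C3 break. In the end drawing, C3 is a methyl group carrying the former H5, and C1 is a stereocentre bonded to Cu5.

Now for what the drawing leaves open. Which way round does the alkene add? The drawing set the direction of addition, the calculation did not choose it, and the direction with Cu5 on C3 is not part of this account. Does the hydride have another target? Whether the hydride would take another group of the molecule first was not examined. Which spin state applies? All three points were computed with paired spins, as a singlet.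

Keep your eye on H5 as you take the shape in order. Cu5-H5 moves from 1.57 Å in the reactant form to 1.61 Å in the transition state. Cu5-C3 goes from 2.02 Å in the reactant form to 2.01 Å in the transition state. C1-C3 passes from 1.38 Å in the reactant form to 1.45 Å at the transition state. C3-H5 is 1.58 Å in the transition structure, and Cu5-C2 stands at 1.91 Å at the saddle point. What about the product form? No bond lengths are quoted for the end, as too few were checked.

You came for the energies. Barriers count from the starting minimum, as gas-phase electronic energy. The answer to the opening question is a 14.2 kcal/mol barrier. The path began from one starting conformer. The end lies 18.9 kcal/mol below the start, which leaves you a barrier that comes to 33.1 kcal/mol for the way back. The electronic energies contain no zero-point energy, while a hydrogen moves in this step. Finally, keep this step apart from the whole cycle. The earlier and later steps of the cycle were not computed.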